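`COC/[C:8](=[CH:1]/[CH-:10][N+:4](C)=[CH2:2])[CH3:9]`

H9-C2 is the bond to make and H9-C9 the bond to break, in the reaction drawn as `COC/[C:8](=[CH:1]/[CH-:10][N+:4](C)=[CH2:2])[CH3:9]>>COC[C:8](/[CH:1]=[CH:10]\[N:4](C)[CH3:2])=[CH2:9]`. The step drawn here, read from left to right, is a [1,6] shift of hydrogen from a methyl group, cis to the dipole on the far carbon of the vinyl group, to the methylene end of a vinyl azomethine ylide, giving an N-methyl-1-aminodiene.

The left side is `[CH2:2]=[N+:4](C)[CH-:10]/[CH:1]=[C:8](\[CH3:9])COC`, a single open-chain molecule with a formal positive charge on N4 and a formal negative charge on C10. The right side is `[CH2:9]=[C:8](/[CH:1]=[CH:10]\[N:4](C)[CH3:2])COC`, also a single open-chain molecule, and it carries no formal charge. Read along the chain, C9, C8, C1, C10, N4 and C2 are six atoms in a row, with C9 and C2 at its two ends. C9 holds three hydrogens on the left, H9 among them, and two on the right, where it is a terminal methylene carbon. C2 holds two hydrogens on the left and three on the right, the former H9 now among them, and on the right it is a methyl carbon on N4. C9-C8 rises to a double bond, and C8-C1 drops to a single bond. C1-C10 rises to a double bond, with C8 and N4 cis across it on the right side. N4-C2 drops to a single bond. C8 bears a methoxymethyl group, drawn trans to C10 across C8-C1 on the left side.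

Geometries, harmonic frequencies and energies are all computed at B3LYP-D3(BJ)/def2-SVP in the gas phase; the two reaction energies told here are taken between the reactant and the product, each at its lowest located minimum, as the product side's energy less the reactant side's; in this class one molecule becomes another. In electronic energy the reaction energy is -17.6 kcal/mol, with zero-point energy -16.6 kcal/mol: this step's correction comes to +1.0 kcal/mol. Every vibration keeps some energy even at absolute zero, its zero-point energy, and the correction is the change of that energy; no molecule is gained or lost here, so the correction reflects stiffer or softer vibrations, not more or fewer of them. Class aside, over 17,607 computed steps in which one molecule becomes another, none larger than 26 non-hydrogen atoms, the median correction is 0.0 kcal/mol, four in five from -0.9 kcal/mol to +1.9 kcal/mol; a step of an unknown class can go by the rule by the count of molecules: its electronic reaction energy alone, with a margin of 1.9 kcal/mol. Taken by itself, this class has 127 counted steps with a median correction of +1.0 kcal/mol, and +0.6 kcal/mol to +1.6 kcal/mol holds four in five; the step told here stands inside that range. Knowing the class sharpens the estimate: add 1.0 kcal/mol to the electronic reaction energy of a further step to reach the one with zero-point energy, margin 0.6 kcal/mol, that range's farthest reach from its median, which covers at least four in five of the counted steps; neither margin says how accurate a reaction energy is at this level: each measures the spread of the correction; a class whose margin is over half of its median (0.6 kcal/mol on 1.0 kcal/mol) settles the correction's sign in four cases of five and leaves its size between +0.6 kcal/mol and +1.6 kcal/mol: the sign carries over, the amount does not. Here the rule by the count of molecules leaves -17.6 kcal/mol as it stands, and the calculation gives -16.6 kcal/mol: a gap of 1.0 kcal/mol, inside that rule's margin of 1.9 kcal/mol. The class's rule on this step: -17.6 kcal/mol plus 1.0 kcal/mol gives -16.6 kcal/mol, which is the computed value to the tenth; here the class's rule comes nearer.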